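The question: what does the step `C1[C@H]2O[C@H]2[CH2:5][O:1]1>>C1[C@H]2O[C@H]2[C-:5]=[O+:1]1.[H][H]` make and break, and what barrier does it carry in two kinds of calculation, for this step and for a next one of its class? H5a-H5b has to be made; C5-H5a and C5-H5b have to be broken, and C5-O1 rises to a double bond. The steps of its class are taken from two public data sets and computed anew: those in which the same pattern of bonds between the same elements forms, breaks and changes in order.

The reactant `[CH2:5]1[O:1]C[C@H]2O[C@@H]12` is a bicyclic ether whose two rings share a carbon-carbon bond. One ring has five members: C5, O1, an unlabelled methylene carbon and the two shared carbons. The other has three members: the two shared carbons and a second oxygen, unlabelled. Each shared carbon bears one hydrogen. C5 is a methylene carbon: it bears H5a and H5b and is bonded to O1 and to one shared carbon. O1 is an ether oxygen, bonded to C5 and to the unlabelled methylene carbon. H5a and H5b both stand on C5, so the new bond joins two hydrogens of one carbon. No bond of the three-membered ring is among those that change, and neither is any bond of the unlabelled methylene carbon. At the saddle point, C5, H5a and H5b form a ring of three atoms; C5-O1 lies outside it.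

The products are dihydrogen `[H][H]` and `[C-:5]1=[O+:1]C[C@H]2O[C@@H]12`, in which both rings remain. New in the second product is C5, which now bears no hydrogen, carries a formal negative charge and is doubly bonded to O1, and O1, which now carries a formal positive charge.

Gas phase, electronic energies, barriers from the minimum at the reactant end of the path; the geometries come from B3LYP-D3(BJ)/def2-SVP. This step's barrier is 92.4 kcal/mol at M06-2X/def2-TZVP and 89.7 kcal/mol at ωB97M-V/def2-TZVP: it moves by -2.7 kcal/mol. Among the 75 steps of its class computed alike the median move is -2.8 kcal/mol; between -3.0 kcal/mol and -2.5 kcal/mol lie eight of ten: this step lies inside that span. The barrier at M06-2X/def2-TZVP with the class's median added came within 0.3 kcal/mol of the barrier at ωB97M-V/def2-TZVP in eight of ten or more of these steps: allow for as much on a next step of the class. On this step itself 92.4 kcal/mol with the median added gives 89.6 kcal/mol, 0.1 kcal/mol from the 89.7 kcal/mol at ωB97M-V/def2-TZVP: within that allowance; taken as it is, the barrier at M06-2X/def2-TZVP misses that at ωB97M-V/def2-TZVP by 2.7 kcal/mol; this step is itself among the 75 steps counted.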